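`C[N+:7]([BH-:8](C1CC1)C1CC1)=[CH2:3]`

A: Start on the left of the arrow. Boron B8 carries two cyclopropyl rings and the hydrogen H8, and it is bonded to N7. N7 also bears a methyl group and is drawn double to the methylene end C3. N7 has the formal plus charge and B8 the formal minus.

B: And the right side?

A: Here is the whole reaction as drawn: `C[N+:7]([BH-:8](C1CC1)C1CC1)=[CH2:3]>>C[N:7]([B:8](C1CC1)C1CC1)[CH3:3]`. On the right, the former H8 is bonded to C3, and N7 carries two methyl groups. B8 keeps its two rings and N7, and both formal charges are gone. So H8-C3 forms, B8-H8 breaks, and C3-N7 drops to a single bond.

B: What kind of step is that?

A: As drawn, from left to right, this step is a hydride shift from boron to carbon in the Lewis adduct of a borane and an imine. The step starts from the Lewis adduct of the borane and the imine, and the B-N bond stays; the saddle point and the path are computed here for that adduct alone, in the gas phase.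

B: H8 has to get from B8 to C3, with N7 between them. How high is the saddle point on that way? And is it one number, or does it move with the level and the medium?

A: Unless the sentence names something else, read every energy as electronic energy at ωB97M-V/def2-TZVP on geometries from B3LYP-D3(BJ)/def2-SVP in the gas phase and every barrier as measured from the reactant at its lowest located minimum. The calculation gives the step a barrier of 28.4 kcal/mol at ωB97M-V/def2-TZVP//B3LYP-D3(BJ)/def2-SVP in the gas phase, in electronic energy, above the reactant at its lowest located minimum.

B: Keep the geometries and change the level. What comes out?

A: In the calculation, on the geometries optimised at B3LYP-D3(BJ)/def2-SVP, the saddle point's and those of the minima on both sides, the barrier in electronic energy above the reactant at its lowest located minimum in the gas phase comes to 28.7 kcal/mol at B3LYP-D3(BJ)/def2-SVP, 29.4 kcal/mol at B3LYP-D3(BJ)/def2-TZVP, 27.2 kcal/mol at PBE0-D3(BJ)/def2-SVP, 28.7 kcal/mol at ωB97X-D/def2-SVP and 28.4 kcal/mol at ωB97M-V/def2-TZVP.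

B: Now set each against the level of the geometries themselves.

A: Take the basis set alone: going from B3LYP-D3(BJ)/def2-SVP to B3LYP-D3(BJ)/def2-TZVP//B3LYP-D3(BJ)/def2-SVP, in electronic energy in the gas phase, moves the barrier, counted from the reactant at its lowest located minimum, by 0.7 kcal/mol: the two values count as about the same. Change the functional and keep the basis set: going from B3LYP-D3(BJ)/def2-SVP to PBE0-D3(BJ)/def2-SVP//B3LYP-D3(BJ)/def2-SVP, in electronic energy in the gas phase, lowers the barrier, counted from the reactant at its lowest located minimum, by 1.5 kcal/mol. A second functional on that basis set: going from B3LYP-D3(BJ)/def2-SVP to ωB97X-D/def2-SVP//B3LYP-D3(BJ)/def2-SVP, in electronic energy in the gas phase, moves the barrier, counted from the reactant at its lowest located minimum, by 0.0 kcal/mol: the two values count as about the same.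

B: And the two solvents, each with its two continuum models?

A: For the one solvent, the barrier, counted from the reactant at its lowest located minimum, rises by 2.2 kcal/mol on the way from the gas phase into a conductor-like polarizable continuum model of acetonitrile, at B3LYP-D3(BJ)/def2-SVP, in electronic energy, and the barrier, counted from the reactant at its lowest located minimum, rises by 2.3 kcal/mol on the way from the gas phase into the SMD (solvation model based on density) continuum model of acetonitrile, at B3LYP-D3(BJ)/def2-SVP, in electronic energy. For the other, the barrier, counted from the reactant at its lowest located minimum, rises by 1.1 kcal/mol on the way from the gas phase into a conductor-like polarizable continuum model of toluene, at B3LYP-D3(BJ)/def2-SVP, in electronic energy, and the barrier, counted from the reactant at its lowest located minimum, moves by 1.0 kcal/mol on the way from the gas phase into the SMD (solvation model based on density) continuum model of toluene, at B3LYP-D3(BJ)/def2-SVP, in electronic energy: the two values count as about the same.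

B: Where does the step lead?

A: The path ends with a reaction energy of -33.5 kcal/mol at B3LYP-D3(BJ)/def2-SVP in the gas phase, in electronic energy, between the minima at the two ends of the path. The step has a reaction energy of -33.5 kcal/mol at ωB97M-V/def2-TZVP//B3LYP-D3(BJ)/def2-SVP in the gas phase, in electronic energy, between the minima at the two ends of the path.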